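`FC(F)[C:4]#[N+:9][S-:2].FC(F)(F)Oc1ccc([C:5]#[N:1])cc1`

Swap the hydrogen on C4 for a difluoromethyl group: what happens to the barrier when the ring closes?

The difluoromethyl reaction as drawn is `FC(F)[C:4]#[N+:9][S-:2].FC(F)(F)Oc1ccc([C:5]#[N:1])cc1>>FC(F)[c:4]1[n:9][s:2][c:5](-c2ccc(OC(F)(F)F)cc2)[n:1]1`. One molecule is the nitrile sulfide `FC(F)C#[N+][S-]`, a chain of carbon, nitrogen and sulfur. The other is `N#Cc1ccc(OC(F)(F)F)cc1`, a benzene ring with a cyano group at one end and a trifluoromethoxy group at the other. The hydrogen reaction is `[CH:4]#[N+:9][S-:2].FC(F)(F)Oc1ccc([C:5]#[N:1])cc1>>FC(F)(F)Oc1ccc(-[c:5]2[s:2][n:9][cH:4][n:1]2)cc1`. The nitrile partner is the same in both, and the one change is the group on C4.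

Read the labels across the arrow. Two bonds form: C4-N1 and S2-C5. The cyano nitrogen N1 takes C4, and the cyano carbon C5 takes the sulfur. The product holds a new ring of five atoms. The varied group stands directly on C4, an atom that gains a bond. S2, the other atom of the chain to gain a bond, sits two bonds away from C4, through N9.

Several things are open. Does the barrier move, and which way? Does the charge on C4 differ between the two transition states? Does any difference reach S2? Does the group change where the step ends?

For the energies, the level is ωB97M-V/def2-TZVP//B3LYP-D3(BJ)/def2-SVP in the gas phase and the energies are given in electronic energy, unless something else is named; a barrier is counted from the separated molecules. From the hydrogen member to the difluoromethyl member the barrier in electronic energy above the separated molecules at ωB97M-V/def2-TZVP//B3LYP-D3(BJ)/def2-SVP in the gas phase goes down by 2.5 kcal/mol, from 8.5 kcal/mol to 6.0 kcal/mol.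

Now to the transition states themselves. For what comes next, the bond orders are of Wiberg's kind, in the IAO basis and the charges are IAO charges, at B3LYP-D3(BJ)/def2-SVP. In the calculation, the transition state is early in both members.

Start with C4-N1, the new bond on the carbon that carries the group. What charge sits on C4 as this bond forms? The charge on C4 at the transition state of the hydrogen member, 0.04 e, is more negative than that at the transition state of the difluoromethyl member, 0.14 e.

Then S2-C5, at the sulfur end of the chain. S2 carries no group of its own, and in the starting molecule its one neighbour is N9. What charge does it carry as its bond forms? The charge on S2 at the transition state of the hydrogen member, -0.06 e, is more negative than that at the transition state of the difluoromethyl member, -0.02 e.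

And the two atoms of the cyano group, with the forming bonds taken as a pair? The two members are about the same in the mean share of their change in bond order that the two forming bonds have made, the charge on N1, the charge on C5 and the synchronicity, all at the transition state.

Where does each reaction end? The products are `FC(F)[c:4]1[n:9][s:2][c:5](-c2ccc(OC(F)(F)F)cc2)[n:1]1` and `FC(F)(F)Oc1ccc(-[c:5]2[n:1][cH:4][n:9][s:2]2)cc1`, each ring built from sulfur, two nitrogens and two carbons, with C4 between N1 and N9. The reaction energy in electronic energy between the separate, relaxed molecules of the two sides at ωB97M-V/def2-TZVP//B3LYP-D3(BJ)/def2-SVP in the gas phase for the difluoromethyl member, -65.6 kcal/mol, is lower than that for the hydrogen member, -60.6 kcal/mol.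

Beside the first pair of barriers stands a second pair: the barrier in electronic energy above the separated molecules at B3LYP-D3(BJ)/def2-SVP in the gas phase for the hydrogen member, 4.5 kcal/mol, is higher than that for the difluoromethyl member, 2.1 kcal/mol.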